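`C[N:6](CO)[O:9][CH:5](C)C`

Both members are alkoxyamines in which an isopropyl group is bound through its central carbon C5 to the oxygen O9, and O9 in turn is bound to the nitrogen N6. N6 also bears a hydroxymethyl group, the same in both. The step is written `C[N:6](CO)[O:9][CH:5](C)C>>C[N+:6](CO)([O-:9])[CH:5](C)C` for the methyl member and `C[CH:5](C)[O:9][NH:6]CO>>C[CH:5](C)[N@H+:6](CO)[O-:9]` for the hydrogen member. Between reactant and product the bond C5-O9 breaks and the bond C5-N6 forms, while the link between N6 and O9 is drawn on both sides. In the product N6 has four substituents and a formal positive charge, and O9 a formal negative charge. The one change in the pair is the remaining group on N6: a methyl group in `CC(C)ON(C)CO`, a hydrogen in `CC(C)ONCO`. It sits directly on an atom that receives a new bond, and next to the oxygen that gives one up.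

From the structures one would expect positive character to develop on the nitrogen at the saddle point. The forecaster reasoned that a methyl group, being electron-releasing and polarizable, would stabilise this charge better than a hydrogen would. It reasoned further that the methyl group would raise the energy of its reactant somewhat, and that this would act in the same direction. The forecaster expected the methyl member to have the lower barrier, with a clear separation between the two that would not be huge.

For what comes next, energies are given in electronic energy at B3LYP-D3/TZVP in the gas phase, unless something else is named, and a barrier is counted from the reactant as the data set optimised it on its own. The energies are the RGD1 data set's own, at B3LYP-D3/TZVP; the set assigned each saddle point to its reaction with a trained classifier and reports no path followed from any of them at a DFT level; bond orders and charges are ours, at B3LYP-D3(BJ)/def2-SVP on the data set's geometries. On the ranking of the two barriers: the blind forecast that the methyl member would have the lower barrier holds: the barrier in electronic energy at B3LYP-D3/TZVP in the gas phase (above the reactant as the data set optimised it on its own) for the hydrogen member, 71.1 kcal/mol, is higher than that for the methyl member, 67.4 kcal/mol. In the direct comparison, the barrier in electronic energy at B3LYP-D3/TZVP in the gas phase (above the reactant as the data set optimised it on its own) of the methyl member lies 3.7 kcal/mol below that of the hydrogen member. As to the size of that gap, the blind forecast of 4.0 kcal/mol for the gap by which the methyl member would lie below the other, both barriers taken in electronic energy at B3LYP-D3/TZVP in the gas phase (above the reactant as the data set optimised it on its own), came out 0.3 kcal/mol too large, which counts as a hit.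

The two transition states can now be set side by side; bond orders are Wiberg bond orders in the IAO basis and charges are IAO charges, at B3LYP-D3(BJ)/def2-SVP on the data set's geometries. The bond made at the substituted atom is C5-N6, and it is weighed against the bond that C5 gives up. In the methyl case the calculation finds that at the transition state of the methyl member, C5-N6 is less advanced than C5-O9. With hydrogen on the nitrogen, C5-O9 is further along than C5-N6 at the transition state of the hydrogen member. Regarding position between the two sides, the transition state is central in both members. Across the pair, the two members are about the same in the share of its change in bond order that C5-N6 has made, the share of its change in bond order that C5-O9 has made, the charge on C5 and the charge on O9, all at the transition state. The atom that carries the varied group stands apart: the charge on N6 at the transition state of the hydrogen member, -0.16 e, is more negative than that at the transition state of the methyl member, -0.03 e. The product side remains to be compared, and there the reaction energy in electronic energy at B3LYP-D3/TZVP in the gas phase (between the molecules of the two sides, each as the data set optimised it on its own) for the methyl member, 9.9 kcal/mol, is lower than that for the hydrogen member, 12.4 kcal/mol.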